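Bonds to make and break, labels as in `O=[C:8]=[CH2:1].CO[C:5](OC)=[CH2:3]>>CO[C:5]1(OC)[C:8](=O)[CH2:1][CH2:3]1`.

The step drawn here, read from left to right, is a [2+2] cycloaddition of a ketene with an alkene to a cyclobutanone.

Two bonds form: C1-C3 joins the two methylene ends, and C8-C5 joins the central ketene carbon to the substituted alkene carbon. Nothing is cut outright. C1-C8 drops to a single bond from the double bond of the ketene, and C5-C3 drops to a single bond from the double bond of the alkene. The left side has two molecules. `[CH2:1]=[C:8]=O` is ketene itself: C1 is a methylene end, and C8 carries the oxygen by a double bond. `[CH2:3]=[C:5](OC)OC` is the alkene: C3 is its methylene end, and C5 carries two methoxy groups. The right side has one molecule, `COC1(OC)CCC1=O`, a ketone with a four-membered ring. Its two methoxy groups sit on the ring carbon next to the carbonyl carbon.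

A single level serves throughout, B3LYP-D3(BJ)/def2-SVP in the gas phase, for geometries and harmonic frequencies too; each reaction energy is the difference between the separate, relaxed molecules of the two sides: what the product side has, less what the reactant side has; the class is one in which two molecules become one; each species counts as an ideal gas at 1 atm, 298.15 K. The correction of this step is +16.0 kcal/mol: its reaction energy is -21.4 kcal/mol in electronic energy and -5.4 kcal/mol in free energy. Two molecules end as one, so free motion has turned into vibration: the entropy term alone comes to +12.7 kcal/mol; the remaining +3.3 kcal/mol of the correction comes from zero-point energy and thermal enthalpy. Over 22,021 computed steps of every class in which two molecules become one (up to 28 non-hydrogen atoms), the middle one of the corrections is +18.1 kcal/mol; four in five stay between +16.1 kcal/mol and +19.7 kcal/mol; for a step whose class is not counted, that gives: electronic reaction energy plus 18.1 kcal/mol, margin 2.0 kcal/mol. That count is mostly of cycloadditions, though, and a whole class of any kind can lie outside its margin, often at about 15 kcal/mol. Among 85 counted steps of this class the median correction is +17.1 kcal/mol; +16.0 kcal/mol to +18.3 kcal/mol holds four in five; this step lies at the lower end of that range. The finer rule puts the reaction energy in free energy of a further step of the class at its electronic reaction energy plus 17.1 kcal/mol, margin 1.2 kcal/mol (how far that range reaches from its median); a margin here is on the correction alone, not on the reaction energy's own accuracy. For this step the count of molecules alone leads to -3.3 kcal/mol, the calculation to -5.4 kcal/mol: a gap of 2.1 kcal/mol, outside the count's margin of 2.0 kcal/mol. Worked with the class's median, -21.4 kcal/mol plus 17.1 kcal/mol comes to -4.3 kcal/mol, 1.1 kcal/mol from the computed -5.4 kcal/mol, inside the class's margin of 1.2 kcal/mol; the nearer estimate is the class's.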